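Start from the drawing: `FC(F)(F)/[CH:6]=[CH:4]/CCC/[CH:5]=[CH:7]/[CH:9]=[CH:8]/Cl>>FC(F)(F)[C@H:6]1[C@@H:4]2CCC[C@H:5]2[CH:7]=[CH:9][C@H:8]1Cl`. The trifluoromethyl group sits on C6, at one end of the C4-C6 double bond. The chlorine sits on C8, at one end of the diene C5, C7, C9, C8. Three methylene carbons link C4 to C5, the other end of that diene. C5-C4 and C8-C6 form. C4-C6, C5-C7 and C9-C8 each drop to a single bond, and C7-C9 rises to a double bond. The product has a five-membered ring fused to a six-membered ring.

As drawn, from left to right, this step is an intramolecular Diels-Alder reaction.

The forecaster reasoned that the trifluoromethyl group would lower the empty orbital of the alkene and make the addition easier. The chlorine was expected to change the barrier only a little. The short tether should force a twisted approach and should raise the barrier. The forecaster judged that the trans ring fusion would avoid eclipsing in the tether. For the overall energy change, the forecaster argued that trading two pi bonds for two new carbon-carbon single bonds should send the reaction downhill. It thought the tether's lost freedom would cost little in electronic energy.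

Time for energies. The level is ωB97M-V/def2-TZVP//B3LYP-D3(BJ)/def2-SVP in the gas phase, the energies are given in electronic energy and a barrier is counted from the reactant at its lowest located minimum, unless something else is named. The saddle point, with its trans ring fusion, gives a barrier that comes to 29.0 kcal/mol in electronic energy above the reactant at its lowest located minimum at ωB97M-V/def2-TZVP//B3LYP-D3(BJ)/def2-SVP in the gas phase. On the height of this climb, the blind forecast of 24.0 kcal/mol for the barrier in electronic energy above the reactant at its lowest located minimum at ωB97M-V/def2-TZVP//B3LYP-D3(BJ)/def2-SVP in the gas phase came out 5.0 kcal/mol too low.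

Same saddle point, other kinds of energy. Adding zero-point energy gives a barrier that comes to 29.8 kcal/mol in electronic energy with zero-point energy above the reactant at its lowest located minimum at ωB97M-V/def2-TZVP//B3LYP-D3(BJ)/def2-SVP in the gas phase. Enthalpy brings a barrier that comes to 28.4 kcal/mol in enthalpy above the reactant at its lowest located minimum at ωB97M-V/def2-TZVP//B3LYP-D3(BJ)/def2-SVP in the gas phase. Free energy brings a barrier that comes to 33.7 kcal/mol in free energy (harmonic, 1 atm) above the reactant at its lowest located minimum at ωB97M-V/def2-TZVP//B3LYP-D3(BJ)/def2-SVP in the gas phase. Treating the low modes after Grimme gives a barrier that comes to 32.3 kcal/mol in free energy (low modes after Grimme, 1 atm) above the reactant at its lowest located minimum at ωB97M-V/def2-TZVP//B3LYP-D3(BJ)/def2-SVP in the gas phase.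

The standard state of a free energy for dissolved species is the reference concentration, a molar one, at which every species is counted. The harmonic treatment then has a barrier that comes to 33.7 kcal/mol in free energy (harmonic, 1 M) above the reactant at its lowest located minimum at ωB97M-V/def2-TZVP//B3LYP-D3(BJ)/def2-SVP in the gas phase. The Grimme treatment has a barrier that comes to 32.3 kcal/mol in free energy (low modes after Grimme, 1 M) above the reactant at its lowest located minimum at ωB97M-V/def2-TZVP//B3LYP-D3(BJ)/def2-SVP in the gas phase.

Now where the step leads. The path ends on a reaction energy of -27.0 kcal/mol in electronic energy between the minima at the two ends of the path at B3LYP-D3(BJ)/def2-SVP in the gas phase. The same path shows a reaction energy of -32.4 kcal/mol in electronic energy between the minima at the two ends of the path at ωB97M-V/def2-TZVP//B3LYP-D3(BJ)/def2-SVP in the gas phase. The calculation reports a reaction energy of -35.5 kcal/mol in electronic energy between the reactant and the product, each at its lowest located minimum at ωB97M-V/def2-TZVP//B3LYP-D3(BJ)/def2-SVP in the gas phase. The blind forecast of -34.0 kcal/mol for the reaction energy in electronic energy between the reactant and the product, each at its lowest located minimum at ωB97M-V/def2-TZVP//B3LYP-D3(BJ)/def2-SVP in the gas phase came out 1.5 kcal/mol too high, which counts as a hit.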